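Take the bonds in `C[C:8]#[CH:4].FC(F)[S:1][OH:2]>>C/[CH:8]=[CH:4]/[S@@:1](C(F)F)=[O:2]`: C8-H2 and C4-S1 have to form, and O2-H2 has to break. The step drawn here, read from left to right, is a syn addition of a sulfenic acid to an alkyne over five centres, giving the vinyl sulfoxide. Partner A is `[CH:4]#[C:8]C`, which bears C4 and C8, and partner B is `[OH:2][S:1]C(F)F`, which bears S1, O2 and H2.

What sits on the reacting atoms? C8 carries the methyl group, C4 carries its own hydrogen, S1 carries the difluoromethyl group, and O2 holds H2. In the product you find the former H2 on C8, S1 on C4, and O2 still on S1. So you have a hydrogen to pass from O2 to C8 and a sulfur to attach to C4. Which partner gives electrons, how are the bonds timed, and what does it all cost?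

Go to the saddle point and ask for the three lengths. The optimised structure has C8-H2 at 1.41 Å and C4-S1 at 2.37 Å and O2-H2 at 1.19 Å at the transition state. For the progress of each bond, the charges are IAO charges and the bond orders are of Wiberg's kind, in the IAO basis, at B3LYP-D3(BJ)/def2-SVP. How far has each bond come, then? On average the three forming and breaking bonds stand at 41% of their change in bond order at the transition state, and the saddle point is central. And the hydrogen in transit? At the transition state, O2-H2 and C8-H2 are about equally far along. Along the path the bonds change in one stage. For the hydrogen, along the path O2-H2 and C8-H2 change together. What about the triple bond of partner A? The saddle point carries a C8-C4 bond order of 2.34 at the transition state.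

Which partner gives electrons? Partner B has given up 0.12 e of charge at the transition state, and partner A has taken up 0.12 e of charge at the transition state. The frontier orbitals belong beside that: the gap from the HOMO of partner A to the LUMO of partner B at B3LYP-D3(BJ)/def2-SVP, 6.4 eV, is smaller than the gap from the HOMO of partner B to the LUMO of partner A at B3LYP-D3(BJ)/def2-SVP, 8.3 eV.

Now the energy. The setting, unless another is named: enthalpy, ωB97M-V/def2-TZVP//B3LYP-D3(BJ)/def2-SVP, the gas phase, with a barrier measured from the complex of the two partners. How high is the climb? The calculation gives a 21.9 kcal/mol barrier at ωB97M-V/def2-TZVP//B3LYP-D3(BJ)/def2-SVP in the gas phase, in enthalpy, above the complex of the two partners. What does it take to bend each partner into shape? The electronic distortion energy of partner A at B3LYP-D3(BJ)/def2-SVP in the gas phase, 18.4 kcal/mol, is smaller than that of partner B, 24.6 kcal/mol. The 18.4 kcal/mol of electronic energy to distort partner A, the 24.6 kcal/mol of electronic energy to distort partner B and the electronic interaction energy of -30.0 kcal/mol between them add up to the barrier of 13.0 kcal/mol in electronic energy above the separated molecules at B3LYP-D3(BJ)/def2-SVP in the gas phase. Where does the step end? It closes with a reaction energy of -19.3 kcal/mol at ωB97M-V/def2-TZVP//B3LYP-D3(BJ)/def2-SVP in the gas phase, in enthalpy, between the minima at the two ends of the path.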